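On the left side, `C/[N:2]=[CH:1]/[O:7][C:4](=O)c1ccoc1`, a methyl group sits on N2, a hydrogen and O7 sit on C1, and N2 and C1 share a double bond. O7 links C1 to C4, a carbonyl carbon that carries its own doubly bonded oxygen and a furan ring, joined through the ring carbon two bonds from the ring oxygen. The right side is `C[N:2]([CH:1]=[O:7])[C:4](=O)c1ccoc1`. As drawn, from left to right, this step is a Mumm rearrangement.

The two sides are isomers, with the same atoms in a different order of connection. The new bond is N2-C4, and the bond that is gone is O7-C4: C4 passes from O7 to N2. C1-O7 rises to a double bond, and C1-N2 drops to a single bond. N2 starts with two neighbours, the methyl carbon and C1, and ends with three, the methyl carbon, C1 and C4. O7 starts between C1 and C4 and ends on C1 alone. The product is an imide: N2 stands between two carbonyl carbons, C4 with the furan ring and C1 as a formyl carbon that keeps its hydrogen.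

The energies are electronic, in the gas phase; the geometries come from B3LYP-D3(BJ)/def2-SVP and stay the same at both levels; reaction energies are differences between the reactant and the product, each at its lowest located minimum. This step's reaction energy is -19.8 kcal/mol at B3LYP-D3(BJ)/def2-SVP and -18.5 kcal/mol at B3LYP-D3(BJ)/def2-TZVP: the reaction energy shifts by +1.3 kcal/mol. Within the class, over 147 counted steps, the median shift is +2.1 kcal/mol and eight of ten fall between +1.2 kcal/mol and +2.8 kcal/mol; this step is among those counted and lies inside that span. As to a further step of the class, the reaction energy at B3LYP-D3(BJ)/def2-TZVP is estimated as the one at B3LYP-D3(BJ)/def2-SVP plus 2.1 kcal/mol, usually to within 0.9 kcal/mol, as far as that span reaches from the median; the margin is on the shift between the two levels alone, not on how accurate either level is. For this step the rule yields -19.8 kcal/mol plus 2.1 kcal/mol, that is -17.7 kcal/mol; the value computed at B3LYP-D3(BJ)/def2-TZVP is -18.5 kcal/mol, a gap of 0.8 kcal/mol, inside the margin.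

How often such an estimate holds was counted on some computed cases of the class; for further cases it may hold less often.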